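`CS[C:6](=[S:8])[O:4][C:5]1(COC(C)=O)CC[CH2:2]1`

C5 is a carbon of a four-membered ring, and it is tertiary: it carries a side chain that ends in an acetate ester, and it carries O4. O4 leads on to C6, which bears the doubly bonded sulfur S8 and a methylthio group. Next to C5 in the ring stands C2, a methylene carbon that holds H2. The reaction as drawn is `CS[C:6](=[S:8])[O:4][C:5]1(COC(C)=O)CC[CH2:2]1>>CS[C:6]([SH:8])=[O:4].CC(=O)OC[C:5]1=[CH:2]CC1`. As drawn, from left to right, this step is a Chugaev elimination. H2-S8 forms while H2-C2 and C5-O4 break; C2-C5 rises to a double bond, O4-C6 rises to a double bond, and C6-S8 drops to a single bond. In the transition state the reacting atoms form a ring of six atoms.

The forecaster judged that the tertiary centre at C5 and the nearby ester should bring the barrier down compared with a simple secondary case. The forecaster reasoned that C5-O4 would loosen first because the tertiary carbon should stabilise positive character, and that the hydrogen transfer would lag. The forecaster pictured H2 only partly on S8 at the saddle point and substantial stretching of C5-O4. It concluded that the transition state would be central. Both changes were expected to pass through one saddle with no intermediate shelf, so the path should run in one stage.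

Here the level is B3LYP-D3(BJ)/def2-SVP in the gas phase, energies are told in electronic energy and a barrier is measured from the minimum at the reactant end of the path, save where something else is named. The bond orders are of Wiberg's kind, in the IAO basis. The bonds to watch are H2-S8, H2-C2 and C5-O4: the point at 1% of the stretch of the path in which the bonds change has an electronic energy at B3LYP-D3(BJ)/def2-SVP in the gas phase of 11.7 kcal/mol above the minimum at the reactant end of the path, with 2.30 Å for H2-S8 (bond order 0.04), 1.09 Å for H2-C2 (0.91), 1.58 Å for C5-O4 (0.79).

Where does the transition state lie? The transition state comes at 59% of the stretch of the path in which the bonds change. The blind forecast that the transition state would be central holds: the three forming and breaking bonds have made 45% of their change in bond order at the transition state, on average: by that measure (under 40% early, over 60% late) it is central; where it lies on the way, in per cent of the stretch, is another measure. Two values stand for its height: a barrier of 37.5 kcal/mol in electronic energy above the minimum at the reactant end of the path at ωB97M-V/def2-TZVP//B3LYP-D3(BJ)/def2-SVP in the gas phase and a barrier of 29.9 kcal/mol in electronic energy above the minimum at the reactant end of the path at B3LYP-D3(BJ)/def2-SVP in the gas phase. The blind forecast of 34.0 kcal/mol for the barrier in electronic energy above the minimum at the reactant end of the path at B3LYP-D3(BJ)/def2-SVP in the gas phase turned out 4.1 kcal/mol too high. As to the shape of the profile, the blind forecast that the path would run in one stage holds: the path runs in one stage.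

And do the bonds change together or one after the other? The forecast that C5-O4 would change before H2-S8 along the path holds: along the path H2-S8 lags behind C5-O4. Along the path H2-C2 lags behind C5-O4, and along the path H2-C2 and H2-S8 change together. In terms of progress, C5-O4 has made half of its change by 40% of the stretch of the path in which the bonds change. For the hydrogen, H2-C2 has made half of its change by 69% of that stretch, and H2-S8 has made half of its change by 70% of that stretch.

Beyond the transition state, H2-S8, H2-C2 and C5-O4 come up once more: the point at 99% of the stretch of the path in which the bonds change has an electronic energy at B3LYP-D3(BJ)/def2-SVP in the gas phase of 15.7 kcal/mol above the minimum at the reactant end of the path, with 1.36 Å for H2-S8 (bond order 0.89), 1.89 Å for H2-C2 (0.07), 2.46 Å for C5-O4 (0.02). At 99% of that stretch the path is not yet at its end: the energy there lies 8.1 kcal/mol above the minimum at the product end of the path. The step carries a reaction energy that comes to 7.6 kcal/mol in electronic energy between the minima at the two ends of the path at B3LYP-D3(BJ)/def2-SVP in the gas phase.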